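In `C/[N:4]=[CH:7]/[CH-:1][N+:2]#[C:3]c1ccc(C#N)cc1>>C[n:4]1[cH:7][cH:1][n:2][c:3]1-c1ccc(C#N)cc1`, one bond has to be made, C3-N4, and no bond has to be broken outright. As drawn, from left to right, this step is a ring closure of a C-imidoyl nitrile ylide to an imidazole. The left side is a single open-chain molecule with a formal positive charge on N2 and a formal negative charge on C1. One end of its reacting chain is N4, which bears a methyl group and is double-bonded to C7. The other end is C3, which is triple-bonded to N2 and bears a benzene ring with a cyano group para to the point of attachment. Read along the chain, the reacting atoms run N4, C7, C1, N2, C3. The right side is again one molecule, a five-membered ring of three carbons and two nitrogens, with no formal charge on any atom. The new bond C3-N4 joins the two ends of the chain and closes this ring. N4 and C3 each have two neighbouring heavy atoms on the left and three on the right. With the ring of the product written in alternating single and double bonds, C7-N4 drops to a single bond and C1-C7 rises to a double bond, while N2-C3 goes from a triple bond to a double bond. For both reaction energies the reactant side's energy is taken off the product side's: a difference between the reactant and the product, each at its lowest located minimum; throughout this class one molecule becomes another; energies, geometries and harmonic frequencies alike come from B3LYP-D3(BJ)/def2-SVP, gas phase; 298.15 K, every species an ideal gas at 1 atm; the entropy term means minus the temperature times the entropy of the product side less that of the reactant side, so lost entropy shows as a plus. In electronic energy the reaction energy is -58.7 kcal/mol, in free energy -52.8 kcal/mol: this step's correction comes to +5.9 kcal/mol. Of this correction +2.2 kcal/mol is zero-point energy and thermal enthalpy and +3.7 kcal/mol the entropy term. Leaving the class aside and counting all 17,607 computed steps in which one molecule becomes another, none larger than 26 non-hydrogen atoms, the median of the corrections is +0.1 kcal/mol and four in five fall between -1.6 kcal/mol and +3.1 kcal/mol; where no class is known, the rule by the count of molecules adds nothing to the electronic reaction energy; keep a margin of 3.0 kcal/mol. Taken by itself, this class has 77 counted steps with a median correction of +4.9 kcal/mol, and +3.8 kcal/mol to +5.8 kcal/mol holds four in five; this step lies over that range. For a further step of the class: add 4.9 kcal/mol to its electronic reaction energy to obtain the one in free energy; margin 1.1 kcal/mol, that range's farthest reach from its median, which covers at least four in five of the counted steps; what the margin covers is the correction's spread, not the error of a reaction energy. This step by the count of molecules: -58.7 kcal/mol unchanged, against -52.8 kcal/mol from the calculation, a gap of 5.9 kcal/mol, outside the count's margin of 3.0 kcal/mol. The class's rule yields -58.7 kcal/mol plus 4.9 kcal/mol, that is -53.8 kcal/mol, and leaves 1.0 kcal/mol to the computed -52.8 kcal/mol: inside the class's margin of 1.1 kcal/mol; the nearer estimate is the class's; since the class's margin is the longer side of the class's range, a step beyond the end nearer the median can still lie inside that margin. On the same geometries the more reliable ωB97M-V/def2-TZVP gives this step an electronic reaction energy of -67.9 kcal/mol.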